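`C[C@H:5]1[CH:6]=[C:2](c2cccc([N+](=O)[O-])c2)[CH2:7][N:1]=[N:8]1`

C5-N8 and C7-N1 are the two bonds that have to break in `C[C@H:5]1[CH:6]=[C:2](c2cccc([N+](=O)[O-])c2)[CH2:7][N:1]=[N:8]1>>C/[CH:5]=[CH:6]\[C:2](c1cccc([N+](=O)[O-])c1)=[CH2:7].[N:1]#[N:8]`.

As drawn, from left to right, this step is a retro-Diels-Alder loss of dinitrogen from a 3,6-dihydropyridazine to a diene.

What is the reactant? It is a six-membered ring of four carbons and two nitrogens, and the ring runs C5, C6, C2, C7, N1, N8 and back to C5. It carries two double bonds, one between N1 and N8 and one between C6 and C2, and these two bonds lie opposite each other in the ring.

What sits on the ring carbons? C5 is a stereocentre and bears a hydrogen and a methyl group besides its ring bonds to N8 and C6. C6 bears one hydrogen. C2 bears no hydrogen; it carries a nitrophenyl group, with the nitro group meta to the bond from C2. C7 is a methylene between C2 and N1. The two carbons that hold the nitrogens therefore differ as drawn: C5 has the methyl group, and C7 has two hydrogens.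

Does a bond form between atoms that were apart? None does. The remaining changes all fall on bonds that already exist. C5-C6 rises to a double bond, and C2-C7 rises to a double bond. C6-C2 drops to a single bond, and N1-N8 rises to a triple bond.

What comes out? Two molecules do: `N#N`, in which each nitrogen is bonded to the other nitrogen alone, and the open-chain diene `[CH2:7]=[C:2](/[CH:6]=[CH:5]\C)c1cccc([N+](=O)[O-])c1`. In the diene, C7 is a methylene end bearing two hydrogens, and C2 still carries the nitrophenyl group. The new double bond at C5 is cis, with the methyl group and C2 on one side, and the stereocentre at C5 is gone.

Both barriers count from the reactant at its lowest located minimum, at B3LYP-D3(BJ)/def2-SVP in the gas phase, with geometries and harmonic frequencies of that level; in this class one molecule passes through the saddle point.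

Zero-point energy is what a molecule's vibrations keep at absolute zero; a barrier takes in its change from starting point to saddle point.

The barrier goes from 13.7 kcal/mol in electronic energy to 11.9 kcal/mol with zero-point energy: by -1.8 kcal/mol.

337 reactions of the class are counted: their median correction is -1.8 kcal/mol, and four of five run from -2.0 kcal/mol to -1.6 kcal/mol.

For a further reaction of the class: its electronic barrier less 1.8 kcal/mol, margin 0.2 kcal/mol: enough in at least four of five counted reactions.

Here: 11.9 kcal/mol with the median correction, 11.9 kcal/mol by the calculation: 0.0 kcal/mol apart, inside the margin.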